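What could the forecaster see? Only the two drawn structures, the list of bonds that change, and the question. It saw no energy and no length. I start from the same place.

Partner A is `Br[c:3]1[cH:2][cH:1][cH:6]o1`, which bears C1, C2, C3 and C6, and partner B is `F[B-](F)(F)/[O+]=C\[CH:8]=[CH:4]\C(F)(F)F`, which bears C4 and C8. The whole reaction reads `Br[c:3]1o[cH:6][cH:1][cH:2]1.F[B-](F)(F)/[O+]=C\[CH:8]=[CH:4]\C(F)(F)F>>F[B-](F)(F)/[O+]=C\[C@@H:8]1[C@@H:6]2O[C@@:3](Br)([CH:2]=[CH:1]2)[C@H:4]1C(F)(F)F`. I read the drawing. Partner A is a five-membered ring with one oxygen, and bromine stands on C3. Partner B carries a trifluoromethyl group on C4, and a boron trifluoride unit is bound to its carbonyl oxygen. C3-C4 forms. C6-C8 forms. The reacting atoms make a ring of six, and the arrangement is exo, boron syn, with the carbonyl group s-trans to the reacting double bond beside it.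

Now the forecaster's reasoning. The forecaster reasoned that the boron unit and the trifluoromethyl group both pull electron density out of the alkene. It reasoned that the ring would therefore donate into that alkene. The forecaster judged the carbon remote from the carbonyl group to be the most electron-poor one, so the ring should begin its bonding there. The second new bond was expected to trail, and the forecaster pictured it as only loosely engaged at the saddle point. The forecaster argued that so activated an alkene and an exothermic reaction should put the saddle point early. It thought that the main cost would lie in what the ring gives up, and it expected favorable charge transfer to keep the barrier low.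

Now I take the calculation, one item at a time. I begin with geometry. The optimised saddle point has C3-C4 at 1.94 Å at the transition state. The forecast of 2.12 Å for C3-C4 came out 0.18 Å too long. The other contact comes next, with C6-C8 at 2.50 Å. On this second distance, the forecast of 2.78 Å for C6-C8 came out 0.28 Å too long.

How far have the bonds come? I need a convention: the charges are IAO charges and the bond orders are of Wiberg's kind, in the IAO basis, at B3LYP-D3(BJ)/def2-SVP. By that count, C3-C4 has made 58% of its change in bond order at the transition state, and C6-C8 has made 21% of its change in bond order. Across the pair, the two forming bonds have made 40% of their change in bond order on average. Where that places the saddle point: the blind forecast that the transition state would be early holds: the saddle point is early.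

What moves between the partners? In the calculation, partner A has given up 0.38 e of charge at the transition state. I check the orbitals too: the gap from the HOMO of partner A to the LUMO of partner B at B3LYP-D3(BJ)/def2-SVP, 2.4 eV, is smaller than the gap from the HOMO of partner B to the LUMO of partner A at B3LYP-D3(BJ)/def2-SVP, 9.3 eV.

Energy is the remaining question. One statement covers it: what follows is electronic energy at ωB97M-V/def2-TZVP on geometries from B3LYP-D3(BJ)/def2-SVP in the gas phase wherever nothing else is named, with each barrier counted from the separated molecules. The geometry level itself has a decomposition, in which the 18.2 kcal/mol of electronic energy to distort partner A, the 19.5 kcal/mol of electronic energy to distort partner B and the electronic interaction energy of -37.7 kcal/mol between them add up to the barrier of 0.0 kcal/mol in electronic energy above the separated molecules at B3LYP-D3(BJ)/def2-SVP in the gas phase. By distortion energy at this level, the guess that the main cost would lie in the ring does not hold: partner B costs slightly more. The product side shows a reaction energy in electronic energy between the separate, relaxed molecules of the two sides at ωB97M-V/def2-TZVP//B3LYP-D3(BJ)/def2-SVP in the gas phase that comes to -18.5 kcal/mol. The climb to the saddle point is a barrier in electronic energy above the separated molecules at ωB97M-V/def2-TZVP//B3LYP-D3(BJ)/def2-SVP in the gas phase that comes to 6.0 kcal/mol. The blind forecast of 10.5 kcal/mol for the barrier in electronic energy above the separated molecules at ωB97M-V/def2-TZVP//B3LYP-D3(BJ)/def2-SVP in the gas phase came out 4.5 kcal/mol too high.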